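Bonds to make and break, read from `Br/[CH:2]=[CH:5]/[CH2:7][N:4]=[N+:3]=[N-:6]>>Br[C@@H:2]([N:6]=[N+:3]=[N-:4])[CH:5]=[CH2:7]`: N6-C2 forms and N4-C7 breaks. The step drawn here, read from left to right, is a [3,3]-sigmatropic shift of an allylic azide (Winstein rearrangement). The reactant is an open-chain allylic azide of three carbons. C7 is a methylene carbon carrying the azide through N4, and it is joined to C5. C5 and C2 make up the alkene, drawn trans, and C2 carries the bromine and one hydrogen. In the azide chain N3 is the central nitrogen, with N6 at the free end. The product is the isomeric allylic azide. C5-C2 drops to a single bond and C7-C5 rises to a double bond, leaving C7 as a terminal methylene. C2 now carries bromine, hydrogen, C5 and N6, and it is a stereocentre drawn as one configuration. N4 becomes the free end of the azide chain. All barriers rest on electronic energies from B3LYP-D3(BJ)/def2-SVP; no structure was relaxed in a solvent model: each such model acts on the gas-phase geometries as they are; every barrier is taken from the reactant at its lowest located minimum. This step's barrier stands at 27.6 kcal/mol in the gas phase and at 26.2 kcal/mol in a conductor-like polarizable continuum model of acetonitrile, a shift of -1.4 kcal/mol with the change of medium. With 140 steps of this class counted, eight of ten shifts lie from -2.6 kcal/mol to -0.7 kcal/mol, around a median of -1.7 kcal/mol; this step, itself counted, lies within that span. With a further step of the class in view, the barrier in the conductor-like model of acetonitrile is estimated as the one in the gas phase less 1.7 kcal/mol; that estimate has a margin of 1.0 kcal/mol (so far does the span reach from its median); the margin speaks of the shift alone and leaves open whether the continuum model is right; at 1.0 kcal/mol the margin is over half of the median's 1.7 kcal/mol: the rule says which way the barrier shifts rather than how far. For the step at hand, 27.6 kcal/mol less 1.7 kcal/mol gives 25.9 kcal/mol; in the conductor-like model of acetonitrile the calculation finds 26.2 kcal/mol, and that leaves 0.3 kcal/mol, inside the margin; had nothing been taken off, 1.4 kcal/mol would lie between the two.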